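`[Pd+:2]([c:4]1nnc(SCC(=O)NS(C2CC2)(=O)=O)n1-c1c2c(cccc2)c(cc1)C1CC1)(<-[P:5](C)(C)C)<-[OH:6][B-:3]1(OCCO1)[c:1]1ccc(cc1)F`

Next to Pd2 sit three groups: the triazole carbon C4, the phosphorus P5, and the hydroxyl oxygen O6, which also holds B3. The step reads `[Pd+:2]([c:4]1nnc(SCC(=O)NS(C2CC2)(=O)=O)n1-c1c2c(cccc2)c(cc1)C1CC1)(<-[P:5](C)(C)C)<-[OH:6][B-:3]1(OCCO1)[c:1]1ccc(cc1)F>>[Pd:2](<-[P:5](C)(C)C)([c:1]1ccc(F)cc1)([c:4]1n(-c2c3c(cccc3)c(C3CC3)cc2)c(nn1)SCC(NS(=O)(=O)C1CC1)=O)<-[OH:6][B:3]1OCCO1`. P5 belongs to trimethylphosphine. The triazole ring carries, on the nitrogen beside C4, a naphthalene bearing a cyclopropyl ring, and on its far carbon a sulfur chain ending in an acyl sulfonamide with a second cyclopropyl ring. That whole arm stays on C4 from start to end. In the start, Pd2 bears a positive charge and B3 a negative one, with four neighbours: O6, the two oxygens of an ethylene glycol ring, and C1 of a para-fluorophenyl group. This fluorophenyl group is the one that moves. What happens here is the transmetalation of an aryl boronate to palladium. The bond Pd2-C1 is completed, and C1-B3 is lost, and in the end drawing O6 links the neutral boron to the metal. Geometries and energies were computed with the neural network potential OrbMol v2.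

Does C1 touch Pd2 before the step begins? The drawing leaves it out, but C1 bridges B3 and Pd2 from the start. How far has the aryl group travelled at the saddle? In the form it leaves Pd2-C1 is 2.34 Å, at the transition state 2.16 Å, in the form it reaches 2.04 Å. C1-B3 passes from 1.64 Å in the form it leaves to 1.94 Å in the transition state. The potential approximates ωB97M-V with def2-TZVPD. What happens at boron as the aryl group departs? In the form it leaves the sum of the three oxygen-boron-oxygen angles at B3 is 325°, at the transition state 340°, in the form it reaches 360°. How are the groups arranged around the metal? At the transition state C1 stands opposite P5, and O6 opposite C4. At the transition state the angle P5-Pd2-C1 is 174°, in the form it reaches 177°. What of the bonds that Pd2 keeps? Pd2-O6 passes from 2.10 Å in the form it leaves to 2.12 Å at the saddle, and Pd2-C4 passes from 1.98 Å in the form it leaves to 1.97 Å at the saddle point and to 1.96 Å in the form it reaches.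

Counting starts at the first minimum, with gas-phase electronic energy. The path crosses a saddle point 5.6 kcal/mol above the start. The barrier is that of one initial conformer. The step ends 8.3 kcal/mol below its start, and the same saddle presents a barrier of 13.9 kcal/mol for the way back. Just this step of the cycle was calculated.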